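Bonds to make and break, read off `O=[C:9]1O[NH:3][NH:8][CH2:4]1>>[NH:8]=[CH2:4].O=[C:9]1O[NH:3]1`: N3-C9 forms, C4-C9 and N3-N8 break, and C4-N8 rises to a double bond. A class means here the same pattern of bonds that form, break or change their order, between the same elements; its members are steps of two public data sets, computed anew.

The reactant is a five-membered ring. Going round it, the atoms are C9, the ring oxygen, N3, N8 and C4, and C4 closes back onto C9. C9 is a carbonyl carbon: it bears a doubly bonded oxygen outside the ring, the ring oxygen by a single bond, and C4. N3 bears one hydrogen and is bonded to the ring oxygen and to N8. N8 also bears one hydrogen, and its other neighbour is C4. C4 is a methylene carbon, bonded to N8 and C9. The ring oxygen, N3 and N8 make an unbroken chain of three heteroatoms, with C4 and C9 completing the ring on the other side. No atom carries a formal charge, in the reactant or in either product.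

The two breaking bonds are both ring bonds, and they lie on opposite sides of the N8 and C4 pair. Cutting them splits the ring into two fragments. N8 and C4 come away as methanimine, with a new double bond between them. C9, the ring oxygen and N3 remain joined, and the new bond N3-C9 closes them into a three-membered ring that still has the carbonyl oxygen on C9. No hydrogen changes its atom anywhere in the step. At the saddle point, the reacting atoms N3, N8, C4 and C9 form a ring of four atoms.

Both barriers are electronic energies in the gas phase, counted from the minimum at the reactant end of the path, on geometries from B3LYP-D3(BJ)/def2-SVP. At B3LYP/def2-SVP this step's barrier is 86.5 kcal/mol, at B3LYP-D3(BJ)/def2-SVP 86.7 kcal/mol: a move by +0.2 kcal/mol. Its class, 48 steps computed alike, has a median of -0.7 kcal/mol for that change, with eight of ten from -1.4 kcal/mol to 0.0 kcal/mol: this step lies over the upper end of that span. The barrier at B3LYP/def2-SVP with the class's median added came within 0.7 kcal/mol of the barrier at B3LYP-D3(BJ)/def2-SVP in eight of ten or more of these steps: allow for as much on a next step of the class. For this step the sum did not come within the allowance: 85.8 kcal/mol, 0.9 kcal/mol from its barrier at B3LYP-D3(BJ)/def2-SVP; taken as it is, the barrier at B3LYP/def2-SVP misses that at B3LYP-D3(BJ)/def2-SVP by 0.2 kcal/mol; this step is one of the 48 steps counted.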